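The cyclopropyl member: `[N-:5]=[N+:7]=[O:8].C1CC1[CH:3]=[CH2:2]>>C1CC1[C@@H:3]1[N:5]=[N:7][O:8][CH2:2]1`

The dimethylcarbamoyl member: `[N-:5]=[N+:7]=[O:8].CN(C)C(=O)[CH:3]=[CH2:2]>>CN(C)C(=O)[C@@H:3]1[N:5]=[N:7][O:8][CH2:2]1`

Each of the two reactions drawn here, read from left to right, is a 1,3-dipolar cycloaddition of nitrous oxide to an alkene.

Same in both: the nitrous oxide partner, a chain of three atoms with N7 in the middle, N5 at one end and O8 at the other, drawn with a negative charge on N5 and a positive charge on N7. Same too: the alkene unit, where C2 is a methylene carbon double-bonded to C3, and C3 carries one hydrogen and the varied group. Two bonds form. O8-C2 forms, linking the oxygen to the methylene carbon, and N5-C3 forms, linking the terminal nitrogen to C3. C2-C3 drops to a single bond, and O8-N7 drops to a single bond. No drawn bond breaks outright, and the drawing has a double bond between N5 and N7 on both sides. The formal charges are gone from the drawn products.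

The one difference is the group on C3, an atom that gains a bond. In the cyclopropyl member it is a three-membered carbon ring, joined to C3 through one ring carbon. In the dimethylcarbamoyl member it is a carbonyl carbon joined to C3, carrying the carbonyl oxygen and an amide nitrogen with two methyl groups. Each product is a five-membered ring of C3, N5, N7, O8 and C2, with the group still on C3.

Two barriers that lie 1.0 kcal/mol or less apart count as too close to call; the numbers compared are electronic energies at B3LYP-D3(BJ)/def2-SVP; the zero of both barriers is the separated molecules; the energies in both media rest on the geometries optimised in the gas phase.

For the cyclopropyl member the barrier in the gas phase is 24.8 kcal/mol, for the dimethylcarbamoyl member it is 21.1 kcal/mol; the dimethylcarbamoyl member's is the lower by 3.7 kcal/mol.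

In a conductor-like polarizable continuum model of acetonitrile, the cyclopropyl member has a barrier of 24.9 kcal/mol and the dimethylcarbamoyl member one of 22.6 kcal/mol: the dimethylcarbamoyl member has the lower barrier, by 2.3 kcal/mol.

From the gas phase to the conductor-like model of acetonitrile the cyclopropyl member's barrier moves by +0.1 kcal/mol and the dimethylcarbamoyl member's by +1.5 kcal/mol; with its sign, as the dimethylcarbamoyl member's barrier less the cyclopropyl member's, the gap reads -3.7 kcal/mol and then -2.3 kcal/mol: a move of 1.4 kcal/mol.

Among 214 counted pairs that 201 reactions of the class form, the sizes of the moves have these medians: 0.4 kcal/mol for a barrier, 0.5 kcal/mol for a gap; for eight of ten gaps the move is 1.0 kcal/mol or less; of the 120 pairs whose gap is called in the gas phase, the order in the conductor-like model of acetonitrile is the same in 108, the reverse in none and too close to call in 12; the count takes in this pair too.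

When a further pair of the class is taken up, the estimate of the gap in the conductor-like model of acetonitrile is the gap in the gas phase, to within 1.0 kcal/mol in eight cases of ten; a barrier's own median move, 0.4 kcal/mol, does not exceed a gap's 0.5 kcal/mol; the 1.0 kcal/mol comes from the spread of the gaps' moves and says nothing of the error of the continuum model.

For this pair the gap's move is 1.4 kcal/mol: beyond the 1.0 kcal/mol that covers eight cases of ten; the order of the two holds, with the dimethylcarbamoyl member the lower in the gas phase as in the conductor-like model of acetonitrile.

How often such an estimate holds was counted on some computed cases of the class; for further cases it may hold less often.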